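Start with the two molecules as drawn. In `C1CC1[N+:1](=[CH2:4])[O-:8]` the nitrogen N1 carries a cyclopropyl ring, a formal positive charge, a double bond to the methylene carbon C4 and a single bond to the negatively charged O8. In `NC(=O)[CH:3]=[CH2:6]` the primary amide group sits on C3, and C6 is the unsubstituted methylene end of the alkene.

What has to happen? The bond C4-C3 forms and the bond O8-C6 forms, while C4-N1 drops to a single bond and C3-C6 drops to a single bond. The product `NC(=O)[C@@H:3]1[CH2:6][O:8][N:1](C2CC2)[CH2:4]1` has a five-membered ring, with the amide on the carbon next to C4. At the saddle point the reacting atoms form a ring of five, in the endo arrangement, with the amide carbonyl group s-cis to the reacting C3-C6 double bond.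

How high should the climb be? The forecaster expected a barrier typical of such a dipole adding to an alkene that bears a carbonyl group. It reasoned that this orientation of the two partners was the less usual one, and that this would push the barrier up somewhat. The forecaster thought that the endo arrangement would add to the cost as well.

And the energy of reaction? The forecaster reasoned that two pi bonds become two sigma bonds, so the step should release a good deal of energy. It thought that the weak nitrogen-oxygen single bond of the product and the lost conjugation of the amide would take a part of that gain back.

Now a convention is needed: what follows is electronic energy at ωB97M-V/def2-TZVP on geometries from B3LYP-D3(BJ)/def2-SVP in the gas phase wherever nothing else is named, with each barrier counted from the separated molecules. The saddle point then stands at a barrier in electronic energy above the separated molecules at ωB97M-V/def2-TZVP//B3LYP-D3(BJ)/def2-SVP in the gas phase that comes to 8.5 kcal/mol. Set against that number, the blind forecast of 13.5 kcal/mol for the barrier in electronic energy above the separated molecules at ωB97M-V/def2-TZVP//B3LYP-D3(BJ)/def2-SVP in the gas phase lies 5.0 kcal/mol over the calculated value.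

For the two sides of the equation the calculation finds a reaction energy of -35.9 kcal/mol in electronic energy between the separate, relaxed molecules of the two sides at ωB97M-V/def2-TZVP//B3LYP-D3(BJ)/def2-SVP in the gas phase. The blind forecast of -32.0 kcal/mol for the reaction energy in electronic energy between the separate, relaxed molecules of the two sides at ωB97M-V/def2-TZVP//B3LYP-D3(BJ)/def2-SVP in the gas phase lies 3.9 kcal/mol over the calculated value.

What does the same saddle point cost in other kinds of energy? With the vibrations' lowest levels counted in, going from electronic energy to electronic energy with zero-point energy at B3LYP-D3(BJ)/def2-SVP in the gas phase raises the barrier, counted from the separated molecules, by 1.9 kcal/mol.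

The enthalpy of activation is the difference in heat content between the saddle point and the reactants, thermal energy at the chosen temperature included. On that step of the ladder, going from electronic energy to enthalpy at B3LYP-D3(BJ)/def2-SVP in the gas phase raises the barrier, counted from the separated molecules, by 1.1 kcal/mol.

Next comes free energy, where the calculation arrives at a barrier in free energy (harmonic, 1 atm) above the separated molecules at ωB97M-V/def2-TZVP//B3LYP-D3(BJ)/def2-SVP in the gas phase that comes to 23.3 kcal/mol.

How are the low modes treated? Handled the other way, they lead to a barrier in free energy (low modes after Grimme, 1 atm) above the separated molecules at ωB97M-V/def2-TZVP//B3LYP-D3(BJ)/def2-SVP in the gas phase that comes to 23.9 kcal/mol.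

Which standard state is meant? With the harmonic treatment and the other standard state, the same saddle point has a barrier in free energy (harmonic, 1 M) above the separated molecules at ωB97M-V/def2-TZVP//B3LYP-D3(BJ)/def2-SVP in the gas phase that comes to 21.4 kcal/mol.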